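I have this acyl azide with a cyclobutyl group on its benzene ring: what changes at its reacting atoms, and how far does its barrier depend on the kind of calculation?

Let us read the drawing together, starting from the groups on the reacting atoms: `O=[C:3]([N:2]=[N+:8]=[N-:5])[c:1]1cccc(C2CCC2)c1>>[N:5]#[N:8].O=[C:3]=[N:2][c:1]1cccc(C2CCC2)c1`. As drawn, from left to right, this step is a Curtius rearrangement.

The reactant is a single molecule, and its benzene ring carries two groups. On the ring carbon C1 stands the carbonyl carbon C3, which bears a doubly bonded oxygen and the azide chain. That chain runs from N2 through N8 to N5. N2 is joined to C3 by a single bond and to N8 by a double bond; N8 carries a formal positive charge, and the terminal N5 carries a formal negative charge. The two ring neighbours of C1 each bear a hydrogen. The cyclobutyl group, a ring of four carbons, stands meta to C1, and none of its bonds changes as drawn.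

Now the changes. Two bonds break: C1-C3, which holds the carbonyl carbon on the benzene ring, and N2-N8, which joins the chain's two outer nitrogens to the rest of the molecule. One bond forms: C1-N2, so the ring carbon that held a carbon now holds a nitrogen. In the same step, C3-N2 rises to a double bond and N8-N5 rises to a triple bond.

Two molecules leave this step. N8 and N5 depart as dinitrogen, with no formal charges. What is new in the other product is the isocyanate group on C1, in which C3 bears two double bonds, one to N2 and one to the oxygen.

Geometries from B3LYP-D3(BJ)/def2-SVP; on them electronic energies in the gas phase, barriers from the reactant at its lowest located minimum. At B3LYP-D3(BJ)/def2-SVP this step's barrier is 41.1 kcal/mol, at ωB97M-V/def2-TZVP 32.0 kcal/mol: a move by -9.1 kcal/mol. Over 203 steps of the class, computed alike, that change has a median of -8.0 kcal/mol; its middle eight tenths run from -9.1 kcal/mol to -7.2 kcal/mol: this step lies at the lower edge of that span. Add the class's median to a barrier at B3LYP-D3(BJ)/def2-SVP: in eight of ten or more of these steps the sum lay within 1.1 kcal/mol of the barrier at ωB97M-V/def2-TZVP; on a next step of the class allow for as much. Tried on this step: 33.1 kcal/mol expected, 32.0 kcal/mol found at ωB97M-V/def2-TZVP: off by 1.1 kcal/mol, inside the allowance.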